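Student: In `[H]/N=C/OCC=O`, going to `C=CONC=O`, which bonds move, in what sequence, and how high is the climb?

Tutor: Let us begin with the drawing, `[H]/[N:3]=[CH:1]/[O:5][CH2:7][CH:2]=[O:8]>>[O:8]([NH:3][CH:1]=[O:5])[CH:2]=[CH2:7]`. The chain is short and every heavy atom of it takes part. N3 is an imine nitrogen that carries one hydrogen and is doubly bonded to C1. C1 bears one hydrogen and the ether oxygen O5. O5 is joined to the methylene carbon C7, and C7 sits next to the aldehyde carbon C2, whose carbonyl oxygen is O8. So the two ends of the chain are N3 and O8, and the link in its middle is O5-C7.

Now compare the two sides of the arrow. N3-O8 forms. O5-C7 breaks. N3-C1 drops to a single bond, and C1-O5 rises to a double bond, so C1 ends as a formyl carbon on nitrogen. C7-C2 rises to a double bond, while C2-O8 drops to a single bond, so C2 and C7 end as a vinyl group on oxygen. At the transition state the reacting atoms form a ring of six atoms.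

What would one expect from this alone? A forecaster who saw only the structures reasoned that all six changes could happen within a single cyclic arrangement, so it expected a path without an intermediate. The forecaster argued that the ether oxygen would feed into the growing carbonyl at C1, so that the cleavage of the middle bond should be easy to start. The forecaster thought that the new bond between two electronegative atoms with lone pairs would be weak and would suffer repulsion as the ends approach, so that it should trail the breaking bond. The forecaster judged that the exchange of bonds should pay back rather poorly, which should push the transition state toward the product side. It reasoned that a weak new bond would offer scant support in the transition region, so the barrier should lie somewhat above that of an ordinary all-carbon shift of this type.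

Two conventions come next. For the energies, unless something else is named, an energy here is an electronic energy at B3LYP-D3(BJ)/def2-SVP in the gas phase, and a barrier is counted from the minimum at the reactant end of the path. For the bonds, the bond orders are of Wiberg's kind, in the IAO basis and the charges are IAO charges.

Follow the path from the reactant end and keep your eye on the two sigma bonds, the one across the ends and the one in the middle. Close to the start, at 3% of the stretch of the path in which the bonds change the electronic energy at B3LYP-D3(BJ)/def2-SVP in the gas phase is 34.4 kcal/mol above the minimum at the reactant end of the path, with N3-O8 at 2.36 Å (bond order 0.02), O5-C7 at 1.63 Å (0.83).

Where are the same two bonds once the changes are all but over? Look again at both distances: at 98% of that stretch the energy is 56.2 kcal/mol, with N3-O8 at 1.53 Å (bond order 0.89), O5-C7 at 2.56 Å (0.02).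

On the number of stages, the blind forecast that the path would run in one stage holds: along the path the bonds change in one stage. The forecast that O5-C7 would change before N3-O8 along the path holds: along the path N3-O8 lags behind O5-C7. Where the saddle point lies is the next question, and here the forecast that the transition state would be late holds: judged by how far the bond changes have come, the transition state is late.

That leaves the height. The top of this path corresponds to a barrier in electronic energy above the minimum at the reactant end of the path at B3LYP-D3(BJ)/def2-SVP in the gas phase that comes to 69.4 kcal/mol. Single points on the same geometries yield a barrier in electronic energy above the minimum at the reactant end of the path at ωB97M-V/def2-TZVP//B3LYP-D3(BJ)/def2-SVP in the gas phase that comes to 79.6 kcal/mol. Regarding the height, the blind forecast of 36.0 kcal/mol for the barrier in electronic energy above the minimum at the reactant end of the path at B3LYP-D3(BJ)/def2-SVP in the gas phase lies 33.4 kcal/mol under the calculated value.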